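How far can the median of a class stand in for one of its members? To ask that of a single reaction, the reaction itself has to be read first.

The reactant is `C[C:1](C[CH:7]([C:8](C)=O)[NH2:9])=[O:3]`, an open chain, and the product is `[H]/[N:9]=[CH:7]/C[C:1](C)([OH:3])[C:8](C)=O`. What must change between the two drawings? C8 is the carbon of an acetyl group that stands on C7. In the product that same acetyl carbon stands on C1. The bond C7-C8 breaks and the bond C8-C1 forms. The hydrogen H9 starts on the nitrogen N9 and ends on the oxygen O3. N9-H9 breaks and O3-H9 forms. Around these four, C7-N9 rises to a double bond and C1-O3 drops to a single bond. The reacting atoms close a ring of six atoms at the transition state.

What makes a set of reactions one class with this one, and how many of them have been counted? The class is defined by the bonds that form, break and change their bond order (C8-C1 and O3-H9 form, C7-C8 and N9-H9 break, and C7-N9 and C1-O3 change their bond order), by one reactant molecule and by the RGD1 data set, computed anew at B3LYP-D3(BJ)/def2-SVP; nothing else is shared by rule. The numbers of the class are counted over 47 of the reactions of this class from the RGD1 data set that we have computed anew, each with a path of our own that joins its two ends.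

Before an energy is named, what kind of energy is it and from where is it counted? Throughout this text, barriers are counted from the minimum at the reactant end of the path; unless something else is named they are given in electronic energy, in the gas phase, at ωB97M-V/def2-TZVP//B3LYP-D3(BJ)/def2-SVP. Where does the middle of the class lie? The count over those reactions yields a median barrier of the class of 69.4 kcal/mol in electronic energy above the minimum at the reactant end of the path.

What does such a number say about this reaction when this reaction is kept out of the count? Here the class card's estimate of 69.5 kcal/mol for the barrier in electronic energy above the minimum at the reactant end of the path at ωB97M-V/def2-TZVP//B3LYP-D3(BJ)/def2-SVP in the gas phase, made without this reaction, came out 5.2 kcal/mol too high. How good is that way of estimating over the whole count? Its test gives a mean absolute error of 12.1 kcal/mol for the card's own estimate of the barrier in electronic energy (the median of the other members), each member left out in turn, and for 13% of the members the left-out estimate lies within two kcal/mol of the calculated barrier.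

What does the reaction's own path show? The calculation finds a barrier of 64.3 kcal/mol in electronic energy above the minimum at the reactant end of the path at ωB97M-V/def2-TZVP//B3LYP-D3(BJ)/def2-SVP in the gas phase. The two ends of the path are separated by a reaction energy of 6.6 kcal/mol in electronic energy between the minima at the two ends of the path at ωB97M-V/def2-TZVP//B3LYP-D3(BJ)/def2-SVP in the gas phase.

Can the geometry of the saddle point be estimated in the same way? For the two carbon-carbon bonds the class offers a 90th-percentile C8-C1 length of 2.19 Å at the transition states of the class and a median C7-C8 length of 2.38 Å. For the two bonds to H9 it offers a 10th-percentile O3-H9 length of 1.07 Å and a 10th-percentile N9-H9 length of 1.05 Å. The optimised saddle point of this reaction has C8-C1 at 2.02 Å and O3-H9 at 1.64 Å and C7-C8 at 2.31 Å and N9-H9 at 1.07 Å at the transition state. How near did the card come to the carbon-carbon lengths? For the new bond, the class card's estimate of 1.97 Å for C8-C1 at the transition state, made without this reaction, came out 0.05 Å too short; for the old one, the class card's estimate of 2.39 Å for C7-C8 at the transition state, made without this reaction, came out 0.08 Å too long. And for the hydrogen on its way from N9 to O3? On the oxygen side, the class card's estimate of 1.57 Å for O3-H9 at the transition state, made without this reaction, came out 0.07 Å too short, and on the nitrogen side, the class card's estimate of 1.08 Å for N9-H9 at the transition state, made without this reaction, came out 0.01 Å too long.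

How far has each bond come at that point? For this question, bond orders are Wiberg bond orders in the IAO basis, at B3LYP-D3(BJ)/def2-SVP. By that count the transition state is central. Of the acetyl shift and the hydrogen shift, C8-C1 is further along than O3-H9 at the transition state, and C7-C8 is further along than N9-H9 at the transition state. Within the hydrogen shift itself, at the transition state, N9-H9 and O3-H9 are about equally far along.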